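Student: How far does the barrier of this step differ between two kinds of calculation, and what do I allow for on a next step of the same sort?

Tutor: Start from the drawing, `[C-:9]#[O+:8].CC[C:2](=O)[NH:4]O>>CC[C:2](=O)[C:9](=[O:8])[NH:4]O`, where an ethyl group and a carbonyl oxygen sit on C2, and a hydrogen and a hydroxyl group sit on N4. The steps classed with this one are steps that start from two molecules, taken from a public data set and computed anew; they share one pattern of bonds with it: a carbon-carbon bond forms, a carbon-nitrogen bond forms, a carbon-nitrogen bond breaks and a carbon-oxygen triple bond becomes a double bond. Of a structure only the changing bonds, and which of them have an atom in common, decide on membership; 10 non-hydrogen atoms is the largest member's size. One molecule is carbon monoxide, with the formal negative charge on C9, the formal positive charge on O8 and a triple bond between them. The other is a hydroxamic acid, in which C2 is the carbonyl carbon of the amide group and N4 is the amide nitrogen, joined to each other by a single bond. C9 is the atom that takes up both new bonds: C2-C9 forms and N4-C9 forms, and N4-C2 breaks. C9-O8 drops to a double bond. At the saddle point C2, C9 and N4 form a ring of three atoms, with O8 outside it. In the product C9 stands between C2 and N4, the formal charges are gone, and two carbonyl groups stand side by side, one on the ethyl group, the other on the nitrogen that bears the hydroxyl group. On geometries from B3LYP-D3(BJ)/def2-SVP throughout: electronic energies in the gas phase, with barriers from the separated molecules. 58.2 kcal/mol at M06-2X/def2-TZVP, 58.1 kcal/mol at ωB97M-V/def2-TZVP: this step's barrier moves by -0.1 kcal/mol between the two. Among the 68 steps of its class computed alike the median move is +0.5 kcal/mol; between -0.4 kcal/mol and +1.3 kcal/mol lie eight of ten: this step lies inside that span. A small median move, +0.5 kcal/mol: the allowance is what to mind; for a next step computed alike expect the barrier at ωB97M-V/def2-TZVP within 0.9 kcal/mol of its barrier at M06-2X/def2-TZVP plus the class's median: in the class itself that held for eight of ten or more of the steps. On this step itself the barrier at M06-2X/def2-TZVP lies 0.1 kcal/mol from the one at ωB97M-V/def2-TZVP; the median added brings it to 58.7 kcal/mol, 0.6 kcal/mol away: within the allowance; here the barrier at M06-2X/def2-TZVP taken as it is lies nearer than the sum. The 68 steps counted include this step.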